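Take this reaction with me: `C/[N+:4]([CH2-:9])=[CH:5]/C#N.C/[CH:6]=[CH:3]/C#N>>C[N:4]1[CH2:9][C@@H:6](C)[C@H:3](C#N)[C@H:5]1C#N`. Which bonds have to be made? Two of them, C5-C3 and C9-C6. And which have to be broken? As drawn, no bond is lost outright; C3-C6 and N4-C5 each drop to a single bond. As drawn, from left to right, this step is a 1,3-dipolar cycloaddition of an azomethine ylide to an alkene.

Who are the players? The azomethine ylide is `C/[N+:4]([CH2-:9])=[CH:5]/C#N`. Look at its three reacting atoms in a row: C9, N4 and C5. N4 carries the formal positive charge and a methyl group, and it is bonded to both carbons. C9 is a methylene end with the formal negative charge, and it bears hydrogens alone. C5 bears one hydrogen and a cyano group, and the drawing gives it a double bond to nitrogen.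

The alkene is `C/[CH:6]=[CH:3]/C#N`. Its double bond runs between C6 and C3. What sits on those two carbons? C6 bears a methyl group and one hydrogen; C3 bears a cyano group and one hydrogen.

Now put the labels side by side. C5-C3 joins two carbons that each bear a cyano group, and C9-C6 joins the bare methylene to the carbon with the methyl group. So the two cyano groups end up on neighbouring ring carbons, and the methyl group from the alkene ends up on the ring carbon next to the methylene.

The product is `C[N:4]1[CH2:9][C@@H:6](C)[C@H:3](C#N)[C@H:5]1C#N`. It is a five-membered ring with one nitrogen in it, and it carries no formal charge. Walk round the ring from the nitrogen and you meet N4, C9, C6, C3, C5, and then N4 again. The methyl group stays on N4. C5, C3 and C6 each keep one hydrogen and their substituent, and C9 keeps its two hydrogens. What shape does the transition state of this step take? It is endo.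

Counted from the complex of the two partners, the energies are electronic, at B3LYP-D3(BJ)/def2-SVP in the gas phase; how far a bond has come is measured by the share made of its change in Wiberg bond order from end to end of the path. The barrier comes to 6.4 kcal/mol, the reaction energy to -37.0 kcal/mol. The saddle point has C5-C3 at 2.59 Å (bond order 0.19) and C9-C6 at 2.23 Å (bond order 0.36). There the two forming bonds have come 27% of their way on the mean; in its class, 258 steps computed alike, the median is 27% and eight of ten lie between 20% and 30%: this step lies inside that span. Up to a reaction energy of -43.0 kcal/mol, their median, these steps make up the more downhill half, with saddle points at a median of 26%; the other half at 27%: within a point of each other: in this class the two halves do not part; this step is of the less downhill half. Three classes, computed alike and ordered by their median reaction energies, each with that median and, behind it, the median of how far the bonds have come at its saddle points: this step's class, 258 steps: -43.0 kcal/mol, 27%; a transfer of two hydrogens from formic acid to an imine, drawn as one step, 37 steps: -17.3 kcal/mol, 50%; a [2+2] cycloreversion of a beta-lactam to an alkene and an isocyanate, 34 steps: +13.8 kcal/mol, 66%. Eight of ten or more of the steps of this step's class keep within 7 points of its median; allow for as much on a next step of the class. For steps of this kind the more reliable ωB97M-V/def2-TZVP puts the reaction energy about 9 kcal/mol lower than B3LYP-D3(BJ)/def2-SVP does, which would make it about -46 kcal/mol for this step. At ωB97M-V/def2-TZVP the median reaction energy for this step's class would be about -52 kcal/mol in place of -43.0 kcal/mol.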